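What stays the same on both sides of this step? Everything you can draw: `Cn1ccc(-c2ccc(Cn3cc(C(=O)[NH:1][C@H:4]4[CH2:5][C@@H:3]([OH:7])[O:10][CH2:2][C@@H:6]4[OH:8])c4ncccc43)cc2)n1`

Read it from the left. You meet a methylated pyrazole on a benzene ring, then a methylene link to a ring nitrogen of a pyrrolopyridine, then a carboxamide whose N1 sits on C4 of a six-membered ring.

OrbMol v2 (a neural network potential) provided both energies and geometries.

Now trace that ring for yourself: C4-C5-C3-O10-C2-C6, and back to C4. It holds one oxygen, O10.

No bond forms or breaks: this is a tetrahydropyran ring passing out of its chair.

What sits on it? O7 is a hydroxyl on C3, O8 is a hydroxyl on C6, and C5 and C2 carry hydrogens alone.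

Which way do these three groups point at the start? O7 on C3 is equatorial, O8 on C6 is equatorial and N1 on C4 is equatorial in the starting chair.

Where does the ring go? The two minima are a chair and a twist-boat. The group joined through C6-O8 turns as well.

How deep is the pucker along the way? At the top of the barrier the total pucker of the ring comes to 0.56 Å; it is 0.57 Å in the chair and 0.76 Å in the twist-boat.

The potential was trained to match ωB97M-V with def2-TZVPD.

What does the step cost you?

The measure is gas-phase electronic energy, from the starting form.

The ring has to climb a 9.3 kcal/mol barrier.

The path was traced from one initial conformer.

The second minimum sits 2.1 kcal/mol above the first. From there, the twist-boat faces 7.2 kcal/mol for the reverse step.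

The opposite chair lies beyond this step and was not computed.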